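The bond to be made in `FC(F)(F)[C:9](=[CH2:8])[N-:3][N+:1]#[C:2]c1ccccc1>>FC(F)(F)[C:9]1=[N:3][N:1]=[C:2](c2ccccc2)[CH2:8]1` is C2-C8, and it joins the two ends of an open chain of five atoms.

The step drawn here, read from left to right, is a 1,5-electrocyclisation of an N-vinyl nitrile imine.

The reactant chain runs C8, C9, N3, N1, C2 and carries two formal charges, negative on N3 and positive on N1. C8 is a methylene end, doubly bonded to C9. C9 bears the trifluoromethyl group and is singly bonded to N3. N1 is triply bonded to C2, and C2 bears the phenyl ring. The product is a neutral ring of five atoms. No bond breaks: each pair of atoms bonded in the reactant is still bonded in the product, and what the drawing gives up is multiple bonding. C9-C8 drops to a single bond, which leaves C8 as the ring methylene between C2 and C9. N3-C9 rises to a double bond, and N3 carries no charge in the product. C2-N1 is drawn triple in the reactant and double in the product, and N1 carries no charge there either. C2 now has three partners: N1, C8 and the phenyl ring. C9 also has three: N3, C8 and the trifluoromethyl group.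

The comparison is of electronic energies in the gas phase; by reaction energy is meant the difference between the reactant and the product, each at its lowest located minimum; the geometries come from B3LYP-D3(BJ)/def2-SVP and stay the same at both levels. At B3LYP-D3(BJ)/def2-SVP this step's reaction energy is -36.4 kcal/mol; at ωB97M-V/def2-TZVP it is -48.3 kcal/mol; that is a shift of -11.9 kcal/mol. Over 133 counted steps of this class, the median shift is -11.2 kcal/mol and eight of ten fall between -12.4 kcal/mol and -10.3 kcal/mol; this step, one of those counted, lies inside that span. As to a further step of the class, take 11.2 kcal/mol off its reaction energy at B3LYP-D3(BJ)/def2-SVP to estimate the one at ωB97M-V/def2-TZVP, give or take 1.2 kcal/mol, as far as that span reaches from the median; such a margin covers the move from one level to the other and says nothing of the error left at the second. Worked on this step, -36.4 kcal/mol less 11.2 kcal/mol makes -47.6 kcal/mol; the calculation at ωB97M-V/def2-TZVP has -48.3 kcal/mol; the difference, 0.7 kcal/mol, is inside the margin.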